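Start with what hangs on the reacting atoms in `C=[CH:9][O:4][NH:7][C:3](N)=[CH2:1]`. O4 sits between a vinyl group, attached through C9, and the nitrogen N7, which carries one hydrogen. N7 is bonded to C3, and C3 bears an amino group and a double bond to the terminal methylene C1. The product is `C=[CH:9][CH2:1][C:3](=[NH2+])[NH:7][O-:4]`. In it the vinyl group is attached to C1, and O4 stays on N7 as an oxide with a formal negative charge. The former amino nitrogen is drawn with a double bond to C3 and a formal positive charge.

Reading the two drawings side by side gives the changes in the skeleton. C9-C1 forms. C9-O4 breaks. C3-C1 drops to a single bond. The vinyl group therefore moves from oxygen to carbon within one molecule, and a neutral starting material becomes a product drawn with separated charges.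

How high is the barrier for handing the vinyl carbon across, and how does the number depend on the level chosen for the energy? One convention is needed before any energy: the level is B3LYP-D3(BJ)/def2-SVP in the gas phase and the energies are given in electronic energy, unless something else is named; a barrier is counted from the minimum at the reactant end of the path. The saddle point and the minima on both sides of it were optimised at that level, and every other level is a single point on those structures. At the geometry's own level the step has a barrier in electronic energy above the minimum at the reactant end of the path at B3LYP-D3(BJ)/def2-SVP in the gas phase that comes to 44.2 kcal/mol. For the balance between the two ends, the same calculation gives a reaction energy in electronic energy between the minima at the two ends of the path at B3LYP-D3(BJ)/def2-SVP in the gas phase that comes to -4.6 kcal/mol.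

What happens when the dispersion term is left out of the name while the basis set stays? The result is a barrier in electronic energy above the minimum at the reactant end of the path at B3LYP/def2-SVP//B3LYP-D3(BJ)/def2-SVP in the gas phase that comes to 44.2 kcal/mol, and going from B3LYP-D3(BJ)/def2-SVP to B3LYP/def2-SVP//B3LYP-D3(BJ)/def2-SVP, in electronic energy in the gas phase, moves the barrier, counted from the minimum at the reactant end of the path, by 0.0 kcal/mol, which counts as about the same. Between the two minima this level has a reaction energy in electronic energy between the minima at the two ends of the path at B3LYP/def2-SVP//B3LYP-D3(BJ)/def2-SVP in the gas phase that comes to -4.5 kcal/mol.

The remaining level differs in both parts of its name. Here the vinyl transfer shows a barrier in electronic energy above the minimum at the reactant end of the path at M06-2X/def2-TZVP//B3LYP-D3(BJ)/def2-SVP in the gas phase that comes to 48.7 kcal/mol, along with a reaction energy in electronic energy between the minima at the two ends of the path at M06-2X/def2-TZVP//B3LYP-D3(BJ)/def2-SVP in the gas phase that comes to -0.4 kcal/mol. Against the geometry's own level, going from B3LYP-D3(BJ)/def2-SVP to M06-2X/def2-TZVP//B3LYP-D3(BJ)/def2-SVP, in electronic energy in the gas phase, raises the barrier, counted from the minimum at the reactant end of the path, by 4.5 kcal/mol.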